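Bonds that have to change in `O=[C:2]1[CH:9]=[CH:7][C@@:8]1(F)C1CC1>>O=[C:2]=[CH:9]/[CH:7]=[C:8](/F)C1CC1`: C2-C8 breaks, and no new bond forms between atoms that were apart. C2-C9 rises to a double bond. C7-C8 rises to a double bond. C9-C7 drops to a single bond. The formula is the same on both sides: nothing enters, nothing leaves and no hydrogen moves, so this is an isomerisation.

Start from the left-hand structure, `O=[C:2]1[CH:9]=[CH:7][C@@:8]1(F)C1CC1`. It is a four-membered ring ketone with one double bond in the ring, and a cyclopropyl group hangs off the ring. Walking round the ring: C2 carries the carbonyl oxygen, C9 and C7 are the two alkene carbons, each with one hydrogen, and C8 bears fluorine and the cyclopropyl group and closes back onto C2. C8 is a stereocentre in this drawing.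

Now the valences. Once C2-C8 breaks, the ring atoms form an open chain. C2 has lost a neighbour and keeps its oxygen, so it needs a second double bond, and it gets one toward C9. C8 has lost a neighbour too, so it takes up a double bond to C7. C9 and C7 are each doubly bonded elsewhere now, so the link between them is single. Two curly arrows do the bookkeeping: the electron pair held between C2 and C8 ends up between C7 and C8, and the second pair between C9 and C7 ends up between C2 and C9.

The product, `O=[C:2]=[CH:9]/[CH:7]=[C:8](/F)C1CC1`, is therefore a ketene at the C2 end, joined through a single link to a fluoroalkene at the C8 end. C8 has stopped being a stereocentre: as drawn, fluorine lies trans to C9 across the new double bond to C7, and the cyclopropyl group lies cis to C9. So the step to price is one ring opening, with one bond cut and three bonds changing order.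

Energies are electronic, at B3LYP-D3(BJ)/def2-SVP; the barrier is counted from the minimum at the reactant end of the path; each number in a solvent rests on single points at the gas-phase geometries and is set against the gas phase; 0.5 kcal/mol or less counts as about the same. The calculation gives this ring opening a barrier of 24.6 kcal/mol in the gas phase. With the conductor-like model, acetonitrile raises the barrier by 1.5 kcal/mol; toluene raises it by 0.8 kcal/mol. With SMD, acetonitrile raises the barrier by 1.9 kcal/mol; toluene raises it by 1.2 kcal/mol. The conductor-like model and SMD lie within 0.5 kcal/mol of each other in the barrier, for each solvent. Charges are IAO charges. The labelled atoms are C2, the carbonyl carbon, C9 and C7, the two alkene carbons of the ring, and C8, the carbon with fluorine and the cyclopropyl group; at them C2-C8 breaks, C2-C9 and C7-C8 rise to double bonds and C9-C7 drops to a single bond. At the transition state the labelled atoms bear about as much charge, signs aside, as at the reactant end of the path. In every 100 steps computed alike whose labelled atoms bear about as much charge, signs aside, at the transition state, acetonitrile in the conductor-like model lowers the barrier in 51, raises it in 16 and leaves it about the same in 33: this step belongs to the 16 with the higher barrier; in SMD acetonitrile raises this step's barrier.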